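For the reaction `Clc1cccc(/[CH:3]=[CH:2]/[CH2:9][SiH3:7])c1>>Clc1cccc([C@H:3]([SiH3:7])[CH:2]=[CH2:9])c1`, which bonds change, and what barrier does the calculation find for the step?

The bond to make is Si7-C3, and the bond to break is Si7-C9. As drawn, from left to right, this step is a 1,3-silyl shift of an allylsilane.

Let us read the reactant, `[SiH3:7][CH2:9]/[CH:2]=[CH:3]/c1cccc(Cl)c1`, atom by atom. A benzene ring carries a chlorine atom and, meta to it, a three-carbon chain attached through C3. C3 bears one hydrogen and is joined by a double bond, drawn trans, to C2. C2 also bears one hydrogen, and a single bond links it to C9, a methylene carbon. C9 holds the silyl group, whose silicon is Si7, and Si7 carries three hydrogens. The chlorine stands on a ring carbon two ring bonds away from the carbon that bears C3, and no bond to it or within the ring is on the list of changes.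

Now follow the silyl group. Its bond to the chain is lost at one end, where Si7-C9 breaks, and a new bond appears at the other end, where Si7-C3 forms. Between those two ends, the double bond changes its place: C2-C3 drops to a single bond, and C9-C2 rises to a double bond.

The product, `[CH2:9]=[CH:2][C@@H:3]([SiH3:7])c1cccc(Cl)c1`, is new in two places. C2 and C9 now make up a vinyl group with a methylene end. C3 now bears four different groups, namely hydrogen, the silyl group, the chlorophenyl ring and that vinyl group, and it is drawn as a stereocentre of one configuration.

Barriers from the reactant at its lowest located minimum, in electronic energy, in the gas phase, on geometries optimised at B3LYP-D3(BJ)/def2-SVP. 47.8 kcal/mol at B3LYP-D3(BJ)/def2-SVP, 46.5 kcal/mol at B3LYP-D3(BJ)/def2-TZVP: this step's barrier moves by -1.3 kcal/mol between the two. In its class, 138 steps computed alike, the same change comes to -1.3 kcal/mol in the median and to between -1.6 kcal/mol and -0.9 kcal/mol in eight of ten: this step lies inside that span. Add the class's median to a barrier at B3LYP-D3(BJ)/def2-SVP: in eight of ten or more of these steps the sum lay within 0.4 kcal/mol of the barrier at B3LYP-D3(BJ)/def2-TZVP; on a next step of the class allow for as much. On this step itself 47.8 kcal/mol with the median added gives 46.5 kcal/mol, 0.0 kcal/mol from the 46.5 kcal/mol at B3LYP-D3(BJ)/def2-TZVP: within that allowance; taken as it is, the barrier at B3LYP-D3(BJ)/def2-SVP misses that at B3LYP-D3(BJ)/def2-TZVP by 1.3 kcal/mol; this step is itself among the 138 steps counted.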